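What could the forecaster see, and what not? It saw two drawn molecules, the list of bonds that change, and the method to be used. It saw no energy, no length and no bond order. To fix the names: partner A is `[BH3-:8][NH3+:7]`, which bears H8, H7, N7 and B8, and partner B is `[CH2:4]=[N:2]C`, which bears N2 and C4. In the drawing B8 carries a negative formal charge and N7 a positive one. On the other molecule, N2 bears a methyl group and is doubly bonded to the methylene carbon C4. Two hydrogens must cross over. H8-C4 forms while B8-H8 breaks, and H7-N2 forms while H7-N7 breaks. What remains are `BN` and `CNC`.

From this the forecaster reasoned that both hydrogens would move in one cyclic passage. It thought the hydrogen on boron would act as a hydride toward C4, and that the hydrogen on N7 would act as a proton toward N2. The forecaster argued that the opposite character of the two hydrogens should keep the barrier moderate. It also expected the loss of the drawn charge separation to pull the reaction toward the products. For the proton, the forecaster expected a limited stretch of the bond to N7, and it expected the new bond to N2 to be still long. The transition state as a whole was expected to be central.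

What has to be known before anything else? The geometry of the saddle point, and whether it is a proper one. The optimised structure has a single imaginary frequency of 1251i cm-1. How long is the new bond from the proton to the imine nitrogen there? The answer is H7-N2 measuring 1.34 Å at the transition state, against H7-N2 measuring 1.02 Å at the product end of the path. The blind forecast of 1.40 Å for H7-N2 at the transition state came out 0.06 Å too long, which counts as a hit. And the bond that the same proton is leaving? It starts with H7-N7 measuring 1.04 Å at the reactant end of the path, and the saddle point shows H7-N7 measuring 1.25 Å at the transition state. On this second length, the forecast of 1.20 Å for H7-N7 came out 0.05 Å too short, which counts as a hit.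

The hydride side needs the same two questions. The saddle point has B8-H8 measuring 1.34 Å and H8-C4 measuring 1.55 Å. Which of the four stretches carries the motion across the top? In the vibration, H7-N2 makes up 42% of the stretching of the four forming and breaking bonds in the imaginary mode, and H7-N7 makes up 40% of the stretching of the four forming and breaking bonds in the imaginary mode.

Lengths of different kinds of bond are hard to set side by side, so a common scale is needed. For what comes next, the bond orders are of Wiberg's kind, in the IAO basis and the charges are IAO charges, at B3LYP-D3(BJ)/def2-SVP. On that scale, H7-N2 stands at 37% of its change in bond order at the transition state, and H8-C4 stands at 33% of its change in bond order. For the two bonds that break, H7-N7 stands at 37% of its change in bond order, and B8-H8 stands at 37% of its change in bond order. The same analysis yields a synchronicity of 0.98 at the transition state. Over the whole set, the four forming and breaking bonds have made 36% of their change in bond order on average at the transition state. Where does that place the saddle point along the way? The blind forecast that the transition state would be central does not hold: this is an early transition state.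

How much does each molecule pay to reach this shape? Before any energy a convention must be fixed: the level is ωB97M-V/def2-TZVP//B3LYP-D3(BJ)/def2-SVP in the gas phase and the energies are given in electronic energy, unless something else is named; a barrier is counted from the complex of the two partners. Split into its parts, the electronic distortion energy of partner A at B3LYP-D3(BJ)/def2-SVP in the gas phase, 26.9 kcal/mol, is larger than that of partner B, 8.2 kcal/mol. Against this cost stands an electronic interaction energy of -31.1 kcal/mol between the two distorted partners at the transition state at B3LYP-D3(BJ)/def2-SVP in the gas phase.

What lies at the far end of the path? The calculation finds a -22.7 kcal/mol reaction energy in electronic energy between the minima at the two ends of the path at ωB97M-V/def2-TZVP//B3LYP-D3(BJ)/def2-SVP in the gas phase. And how high is the top? Counted from the free molecules, the geometry method itself has a barrier of 4.1 kcal/mol in electronic energy above the separated molecules at B3LYP-D3(BJ)/def2-SVP in the gas phase. The climb that was asked about comes out as a barrier of 22.5 kcal/mol in electronic energy above the complex of the two partners at ωB97M-V/def2-TZVP//B3LYP-D3(BJ)/def2-SVP in the gas phase. Here the blind forecast of 22.0 kcal/mol for the barrier in electronic energy above the complex of the two partners at ωB97M-V/def2-TZVP//B3LYP-D3(BJ)/def2-SVP in the gas phase came out 0.5 kcal/mol too low, which counts as a hit.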